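The ring of atoms in which the bonds change can be read off the labelled reaction: `N#CC[N:2]=[N+:1]=[N-:5].C=CC[CH:7]=[CH2:6]>>C=CC[C@H:7]1[N:2](CC#N)[N:1]=[N:5][CH2:6]1`. As drawn, from left to right, this step is a 1,3-dipolar cycloaddition of an azide to an alkene. At the saddle point the reacting atoms form a ring of five atoms: N2, N1 and N5 from one molecule, C6 and C7 from the other.

The azide `N#CC[N:2]=[N+:1]=[N-:5]` is a chain of three nitrogens on a methylene carbon that carries a cyano group. N2 is the nitrogen bonded to that methylene carbon. N1 is the middle nitrogen, with a formal positive charge as drawn. N5 is the end nitrogen, with a formal negative charge, and bears nothing else.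

The alkene `C=CC[CH:7]=[CH2:6]` is a chain of five carbons with a double bond at each end and one methylene carbon between the two double bonds. One of these double bonds reacts: C7-C6. C6 is its end carbon and bears two hydrogens. C7 bears one hydrogen and is bonded to the methylene carbon between the double bonds. The second double bond is drawn the same on both sides of the arrow, and so is the cyano group.

Two bonds form: N2-C7 and N5-C6. C7-C6 drops to a single bond, and N2-N1 drops to a single bond. N1-N5 is drawn double in the azide and double in the product.

The product `C=CC[C@@H:7]1[CH2:6][N:5]=[N:1][N:2]1CC#N` carries no formal charges and has one new ring of five atoms, closed by the two new bonds. N2 now bears the cyanomethyl group in that ring, C7 bears an allyl group and is a stereocentre as drawn, and C6 is a ring methylene bonded to N5.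

B3LYP-D3(BJ)/def2-SVP, gas phase, for energies, geometries and harmonic frequencies alike; in this class two molecules meet at the saddle point, and both barriers count from the separated molecules. Vibrations keep half a quantum each even at absolute zero: the zero-point energy; its change on the way to the saddle point goes into the barrier. The barrier goes from 11.4 kcal/mol in electronic energy to 12.8 kcal/mol with zero-point energy: by +1.4 kcal/mol. Four in five of 470 counted reactions of the class show a correction from +0.9 kcal/mol to +1.4 kcal/mol, median +1.1 kcal/mol. For a further reaction of the class: its electronic barrier plus 1.1 kcal/mol, margin 0.3 kcal/mol: enough in at least four of five counted reactions. Here: 12.5 kcal/mol by the sum, 12.8 kcal/mol by the calculation: 0.3 kcal/mol apart, inside the margin. On the same geometries the more reliable ωB97M-V/def2-TZVP gives this step an electronic barrier of 18.7 kcal/mol.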